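`Fc1ccc([C@H:7]2[CH:2]=[CH:9][S:6]2)cc1>>Fc1ccc(/[CH:7]=[CH:2]/[CH:9]=[S:6])cc1`

`CC(C)O[C@H:7]1[CH:2]=[CH:9][S:6]1>>CC(C)O/[CH:7]=[CH:2]/[CH:9]=[S:6]`

Read from left to right, both reactions drawn here are of one class: each is a four-electron ring opening of a 2H-thiete.

One group is swapped between the two structures, the one on C7, and nothing else in the drawings differs. In the 4-fluorophenyl member that group is a benzene ring, attached through one of its carbons, with a fluorine on the ring carbon straight across from the attachment point. In the isopropoxy member it is an oxygen attached to C7, and that oxygen carries a carbon with two methyl groups on it. Each starting molecule is a four-membered ring of three carbons and one sulfur. Going round the ring, the atoms are S6, C7, C2 and C9. C7 is the saturated carbon, holding one hydrogen and the swapped group, and C2 and C9 are joined by the ring's double bond. In both reactions S6-C7 breaks and the ring opens. C9-C2 drops to a single bond, C2-C7 rises to a double bond, and S6-C9 rises to a double bond. The swapped group sits directly on a reacting atom, at one end of the bond that breaks. Each product is an open chain, drawn trans about C7 and C2, that runs from the group on C7 through C2 to C9 and ends in sulfur doubly bonded to C9.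

The numbers compared are electronic energies at B3LYP-D3(BJ)/def2-SVP; both members' barriers are counted from the reactant at its lowest located minimum; at 1.0 kcal/mol or less a gap counts as too close to call; no structure is optimised anew in the solvent model: the geometries are the gas-phase ones.

The 4-fluorophenyl member comes to a barrier of 14.0 kcal/mol in the gas phase, the isopropoxy member to one of 6.6 kcal/mol: the two lie 7.4 kcal/mol apart, and the isopropoxy member has the lower barrier.

The barriers in a conductor-like polarizable continuum model of acetonitrile are 12.2 kcal/mol for the 4-fluorophenyl member and 4.3 kcal/mol for the isopropoxy member: the two lie 7.9 kcal/mol apart, and the isopropoxy member has the lower barrier.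

Between the gas phase and the conductor-like model of acetonitrile the two barriers move by -1.8 kcal/mol (the 4-fluorophenyl member) and -2.3 kcal/mol (the isopropoxy member); the gap between the two, counted as the isopropoxy member's barrier less the 4-fluorophenyl member's, changes from -7.4 kcal/mol to -7.9 kcal/mol, by 0.5 kcal/mol.

With 114 pairs of 91 reactions of this class counted, the sizes of the moves have these medians: 1.2 kcal/mol for a barrier, 0.4 kcal/mol for a gap; for eight of ten gaps the move is 0.9 kcal/mol or less; among the 72 pairs with a called gap in the gas phase the order is the same in the conductor-like model of acetonitrile for 67, the other way round for none and too close to call for 5; this pair is among those counted.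

With a further pair of the class in view, what the gap is in the gas phase serves as the estimate in the conductor-like model of acetonitrile, and eight of ten stay within 0.9 kcal/mol of that; the barriers themselves move at least twice as far: 1.2 kcal/mol in the median against 0.4 kcal/mol; the 0.9 kcal/mol comes from the spread of the gaps' moves and says nothing of the error of the continuum model.

Worked on this pair: a move of 0.5 kcal/mol, within the allowance of 0.9 kcal/mol; and the order stands: the lower barrier is the isopropoxy member's in the gas phase and in the conductor-like model of acetonitrile.

How often such an estimate holds was counted on some computed cases of the class; for further cases it may hold less often.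

With the geometries unchanged, a better level, ωB97M-V/def2-TZVP, gives gas-phase barriers of 21.6 kcal/mol for the 4-fluorophenyl member and 11.9 kcal/mol for the isopropoxy member.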